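Faced with `CS[C:9](=[S:3])[O:6][CH2:8][CH2:4]c1ncco1>>CS[C:9]([SH:3])=[O:6].c1coc([CH:4]=[CH2:8])n1`, the forecaster reasoned that the thiocarbonyl sulfur S3 would reach over and pull H4 off C4 while O6 would let go of C8.

As drawn, from left to right, this step is a Chugaev elimination.

What can be read from the drawing alone, before any number? C9 carries the methylthio group, the thiocarbonyl sulfur S3 and the ester oxygen O6. O6 is tied to C8, and C8 to C4. C4 bears H4 and the oxazole ring, a five-membered ring with one nitrogen and one oxygen in it. H4-S3 forms, and H4-C4 and C8-O6 break. On the right-hand side C4-C8 rises to a double bond in the alkene. In the other product O6-C9 rises to a double bond and C9-S3 drops to a single bond. Which atoms close the ring at the transition state? S3, C9, O6, C8, C4 and H4 make a ring of six.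

How high would the climb be? The forecaster expected one cyclic transition state with no charged intermediate on the way. It judged that the organisation of that ring and the conjugation felt in it would fix the barrier. The forecaster argued that the oxazole ring on C4 would weaken the bond to H4 and make that hydrogen more acidic. It reasoned that the new double bond would be conjugated with the ring. The forecaster concluded that both effects would lower the barrier. And the geometry? The forecaster pictured H4-C4 as stretched and H4-S3 as still long at the saddle point, and it expected a transition state central between reactant and product.

Each of those claims needs a number of its own. Is there one passage at all, or does something stop along the way? The path runs in one stage, and the saddle point carries a single imaginary frequency of 910i cm-1. What moves in that mode? H4-C4 makes up 51% of the stretching of the three forming and breaking bonds in the imaginary mode, H4-S3 makes up 46% of the stretching of the three forming and breaking bonds in the imaginary mode and C8-O6 makes up 3% of the stretching of the three forming and breaking bonds in the imaginary mode.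

The next thing to pin down is where H4 stands. On the carbon side, the calculation starts from an H4-C4 distance of 1.10 Å at the reactant end of the path and arrives at an H4-C4 distance of 1.31 Å at the transition state. The forecast of 1.38 Å for H4-C4 is 0.07 Å longer than the calculated value and counts as a hit. On the sulfur side the calculation has an H4-S3 distance of 1.35 Å at the product end of the path, set against an H4-S3 distance of 1.70 Å at the transition state. The forecast of 1.62 Å for H4-S3 is 0.08 Å shorter than the calculated value and counts as a hit. And the carbon-oxygen bond, the third one that the drawing names? For C8-O6 the computed structures have a C8-O6 distance of 1.43 Å at the reactant end of the path and a C8-O6 distance of 1.97 Å at the transition state.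

Height comes next, and the energy scale has to be fixed for it. Energies are given in free energy (low modes after Grimme, 1 atm) at ωB97M-V/def2-TZVP//B3LYP-D3(BJ)/def2-SVP in the gas phase, unless something else is named, and a barrier is counted from the reactant at its lowest located minimum. What separates the two ends of the step? Between them lies a reaction energy in free energy (low modes after Grimme, 1 atm) between the separate, relaxed molecules of the two sides at ωB97M-V/def2-TZVP//B3LYP-D3(BJ)/def2-SVP in the gas phase that comes to -8.4 kcal/mol. How high is the pass that has to be crossed, and how much hangs on the choice of method? The barrier in free energy (low modes after Grimme, 1 atm) above the reactant at its lowest located minimum in the gas phase, always with the saddle point and the minima on both sides as optimised at B3LYP-D3(BJ)/def2-SVP, comes to 33.8 kcal/mol at B3LYP-D3(BJ)/def2-SVP, 33.3 kcal/mol at B3LYP/6-31G(d), 40.1 kcal/mol at M06-2X/def2-TZVP, 37.2 kcal/mol at ωB97X-D/def2-TZVP and 38.6 kcal/mol at ωB97M-V/def2-TZVP. The blind forecast of 31.0 kcal/mol for the barrier in free energy (low modes after Grimme, 1 atm) above the reactant at its lowest located minimum at ωB97M-V/def2-TZVP//B3LYP-D3(BJ)/def2-SVP in the gas phase lies 7.6 kcal/mol under the calculated value. Does the surrounding medium move that barrier? Going from the gas phase to the SMD (solvation model based on density) continuum model of acetonitrile at B3LYP-D3(BJ)/def2-SVP, in electronic energy, moves the barrier, counted from the reactant at its lowest located minimum, by 0.1 kcal/mol, which counts as about the same. Going from the gas phase to the SMD (solvation model based on density) continuum model of toluene at B3LYP-D3(BJ)/def2-SVP, in electronic energy, moves the barrier, counted from the reactant at its lowest located minimum, by 0.2 kcal/mol, which counts as about the same.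

What remains is the look of the saddle point, and that needs a measure for each bond. The bond orders are of Wiberg's kind, in the IAO basis and the charges are IAO charges, at B3LYP-D3(BJ)/def2-SVP. The calculation assigns the bonds named in the drawing a bond order of 0.41 for H4-S3 at the transition state, a bond order of 0.48 for H4-C4 and a bond order of 0.38 for C8-O6. Around the ring stand also a bond order of 1.32 for C4-C8, a bond order of 1.50 for O6-C9 and a bond order of 1.28 for C9-S3. The bond order of H4-C4 at the transition state, 0.48, is larger than that of C8-O6, 0.38.

Has charge moved on the way up? The oxygen carries -0.30 e on O6 at the reactant end of the path and -0.39 e on O6 at the transition state. The sulfur carries -0.20 e on S3 at the reactant end of the path and -0.16 e on S3 at the transition state. The migrating hydrogen shows 0.17 e on H4 at the reactant end of the path and 0.17 e on H4 at the transition state.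

One question is left: how far has each bond come on its way from one side to the other? H4-C4 has made 48% of its change in bond order, H4-S3 has made 42% of its change in bond order and C8-O6 has made 58% of its change in bond order. The three forming and breaking bonds have made 49% of their change in bond order on average. The blind forecast that the transition state would be central holds: this is a central transition state.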